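`c1cc2c(cc1)c(=O)c(CCCCc1ccccc1OC)[c:3](o2)[O-:1].[CH2:5]([Br:9])C=C`

The bonds to make and break are O1-C5 and C5-Br9, in `c1cc2c(cc1)c(=O)c(CCCCc1ccccc1OC)[c:3](o2)[O-:1].[CH2:5]([Br:9])C=C>>C(CCCc1ccccc1OC)c1c(=O)c2c(o[c:3]1[O:1][CH2:5]C=C)cccc2.[Br-:9]`. In the reactants O1 bears the negative charge and is bonded to C3 of the substrate, while C5, the methylene carbon of the allyl bromide, holds Br9. In the products O1 is bonded to C5, and Br9 stands alone as bromide. As drawn, the step is an SN2 attack on an alkyl halide by an aryloxide.

Two things are open. How high is the saddle point between these two sides? And when one saddle point can be quoted as several numbers, what does each of them count?

Gas-phase electronic energy is meant, counted from the isolated molecules, where nothing else is named. Both geometries and energies were taken from the neural network potential OrbMol v2. In this setting the calculation finds a barrier of 8.4 kcal/mol, in electronic energy, above the isolated molecules. One starting conformer lies behind the barrier.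

What becomes of that number when the vibrations enter the count? In the treatment of low modes after Grimme, each vibration's entropy lies between that of a harmonic oscillator and that of a free rotor, the softer vibration standing closer to the rotor, while zero-point energy and enthalpy stay harmonic. The barrier counted from the separated molecules goes up by 14.0 kcal/mol as free energy (298 K and 1 atm, low modes treated after Grimme) is used instead of electronic energy. The saddle point then has a barrier of 22.4 kcal/mol, in free energy, above the separated molecules.

From where is the barrier counted? The substrate and the allyl bromide offer two zeros, one with the two molecules apart and one with them held as a pair. With the pair as zero, the saddle point has a barrier of 18.9 kcal/mol, in electronic energy, above the complex of both partners. From the partners' complex the electronic barrier is 10.5 kcal/mol higher than from the separate molecules. The free-energy counterpart from that same zero is a barrier of 19.8 kcal/mol, in free energy, above the two partners' complex. The potential imitates ωB97M-V with def2-TZVPD.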